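`C[CH:1]=[N+:4]=[N-:5].C1[CH:3]=[CH:8]1`

I start with the ring. At the saddle point the reacting atoms C1, N4, N5, C8 and C3 form a ring of five atoms. I trace it on the labelled reaction, `C[CH:1]=[N+:4]=[N-:5].C1[CH:3]=[CH:8]1>>C[C@@H:1]1[N:4]=[N:5][C@H:8]2C[C@@H:3]12`.

One partner is `C[CH:1]=[N+:4]=[N-:5]`. It carries a methyl group on C1, and C1, N4 and N5 stand in a row. N4 is drawn with a positive formal charge, N5 with a negative one. The other partner is `C1[CH:3]=[CH:8]1`, a ring of three carbons with one double bond.

Now the bonds. C1-C3 forms. N5-C8 forms. That makes two new bonds, one at each end of the three-atom row. C1-N4 drops to a single bond. C3-C8 drops to a single bond. The small carbon ring stays closed, and the new ring shares the C3-C8 edge with it. I get `C[C@@H]1N=N[C@H]2C[C@@H]12`, two rings joined along one edge, with a nitrogen-nitrogen double bond as drawn.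

The step is fixed. The saddle point and the minima on both sides were optimised at B3LYP-D3(BJ)/def2-SVP. Every other level is a single point on those geometries.

What do I still need? How high is the barrier at the geometry's own level? What does each of the other levels give for it? How much energy is set free?

I need a convention: unless something else is named, an energy here is an electronic energy at B3LYP-D3(BJ)/def2-SVP in the gas phase, and a barrier is counted from the separated molecules.

The barriers come one level after another: on the geometries optimised at B3LYP-D3(BJ)/def2-SVP, the saddle point's and those of the minima on both sides, the barrier in electronic energy above the separated molecules in the gas phase comes to 4.7 kcal/mol at B3LYP-D3(BJ)/def2-SVP, 6.0 kcal/mol at M06-2X/6-31G(d), 5.4 kcal/mol at PBE0-D3(BJ)/def2-TZVP, 7.8 kcal/mol at ωB97X-D/6-311+G(d,p) and 9.3 kcal/mol at ωB97X-D/def2-TZVP.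

Next, the reaction energies. The geometry's own level yields a reaction energy of -62.0 kcal/mol in electronic energy between the separate, relaxed molecules of the two sides at B3LYP-D3(BJ)/def2-SVP in the gas phase. Then I note a reaction energy of -70.4 kcal/mol in electronic energy between the separate, relaxed molecules of the two sides at M06-2X/6-31G(d)//B3LYP-D3(BJ)/def2-SVP in the gas phase. Next stands a reaction energy of -69.0 kcal/mol in electronic energy between the separate, relaxed molecules of the two sides at PBE0-D3(BJ)/def2-TZVP//B3LYP-D3(BJ)/def2-SVP in the gas phase. Then there is a reaction energy of -67.9 kcal/mol in electronic energy between the separate, relaxed molecules of the two sides at ωB97X-D/6-311+G(d,p)//B3LYP-D3(BJ)/def2-SVP in the gas phase. The list closes with a reaction energy of -65.8 kcal/mol in electronic energy between the separate, relaxed molecules of the two sides at ωB97X-D/def2-TZVP//B3LYP-D3(BJ)/def2-SVP in the gas phase.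

Now the shifts of the barrier, in the same order of levels. Set against B3LYP-D3(BJ)/def2-SVP, M06-2X/6-31G(d)//B3LYP-D3(BJ)/def2-SVP raises the barrier, counted from the separated molecules, by 1.4 kcal/mol, both in electronic energy in the gas phase. Set against B3LYP-D3(BJ)/def2-SVP, PBE0-D3(BJ)/def2-TZVP//B3LYP-D3(BJ)/def2-SVP moves the barrier, counted from the separated molecules, by 0.7 kcal/mol, which counts as about the same, both in electronic energy in the gas phase. Set against B3LYP-D3(BJ)/def2-SVP, ωB97X-D/6-311+G(d,p)//B3LYP-D3(BJ)/def2-SVP raises the barrier, counted from the separated molecules, by 3.1 kcal/mol, both in electronic energy in the gas phase. Set against B3LYP-D3(BJ)/def2-SVP, ωB97X-D/def2-TZVP//B3LYP-D3(BJ)/def2-SVP raises the barrier, counted from the separated molecules, by 4.6 kcal/mol, both in electronic energy in the gas phase.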